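`C/[N:5]=[N+:4](\C)[N-:7]C(=O)C(F)(F)F.O=[N+]([O-])[CH:2]=[CH2:6]`

Methyl groups sit on N5 and N4, the trifluoroacetyl group on N7, and the nitro group on C2, with C6 a methylene end, in `C/[N:5]=[N+:4](\C)[N-:7]C(=O)C(F)(F)F.O=[N+]([O-])[CH:2]=[CH2:6]>>C[N:5]1[N:4](C)[N:7](C(=O)C(F)(F)F)[CH2:6][C@@H:2]1[N+](=O)[O-]`. As drawn, from left to right, this step is a 1,3-dipolar cycloaddition of an azimine to an alkene. N5-C2 forms and N7-C6 forms; N5-N4 drops to a single bond, and C2-C6 drops to a single bond.

How high should the climb be? The forecaster reasoned that the trifluoroacetyl group would pull electron density from the dipole and slow the reaction somewhat. It reasoned that the nitro group would make the alkene an excellent partner and keep the orbital gap small. The forecaster expected the acyclic dipole to pay some energy for bending its termini into place.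

How much should the step release? The forecaster reasoned that trading two pi bonds for two new sigma bonds to carbon should be a downhill exchange. It expected the two adjacent nitrogen-nitrogen single bonds of the ring to be weak. It expected the conjugation of the trifluoroacetyl group with the former dipole to be lost. The forecaster concluded that these costs should offset part of the gain.

What does the calculation say about the climb? Energies are given in electronic energy at ωB97M-V/def2-TZVP//B3LYP-D3(BJ)/def2-SVP in the gas phase, unless something else is named, and a barrier is counted from the separated molecules. The exo transition state presents a 7.5 kcal/mol barrier in electronic energy above the separated molecules at ωB97M-V/def2-TZVP//B3LYP-D3(BJ)/def2-SVP in the gas phase. The blind forecast of 11.0 kcal/mol for the barrier in electronic energy above the separated molecules at ωB97M-V/def2-TZVP//B3LYP-D3(BJ)/def2-SVP in the gas phase was 3.5 kcal/mol too high.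

What happens when vibrations enter the count? The first correction gives a 9.2 kcal/mol barrier in electronic energy with zero-point energy above the separated molecules at ωB97M-V/def2-TZVP//B3LYP-D3(BJ)/def2-SVP in the gas phase. Next comes an 8.4 kcal/mol barrier in enthalpy above the separated molecules at ωB97M-V/def2-TZVP//B3LYP-D3(BJ)/def2-SVP in the gas phase. Then comes a 23.6 kcal/mol barrier in free energy (harmonic, 1 atm) above the separated molecules at ωB97M-V/def2-TZVP//B3LYP-D3(BJ)/def2-SVP in the gas phase. The treatment of low modes after Grimme places each vibration's entropy between that of a harmonic oscillator and that of a free rotor, closer to the rotor the softer the vibration, while zero-point energy and enthalpy stay harmonic. That treatment gives a 23.6 kcal/mol barrier in free energy (low modes after Grimme, 1 atm) above the separated molecules at ωB97M-V/def2-TZVP//B3LYP-D3(BJ)/def2-SVP in the gas phase. The standard state comes last, with a 21.7 kcal/mol barrier in free energy (harmonic, 1 M) above the separated molecules at ωB97M-V/def2-TZVP//B3LYP-D3(BJ)/def2-SVP in the gas phase. Its counterpart is a 21.7 kcal/mol barrier in free energy (low modes after Grimme, 1 M) above the separated molecules at ωB97M-V/def2-TZVP//B3LYP-D3(BJ)/def2-SVP in the gas phase.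

From where is the climb counted? The partners can also start from their complex, the minimum at the reactant end of the path. From there the calculation has a 17.9 kcal/mol barrier in electronic energy above the complex of the two partners at ωB97M-V/def2-TZVP//B3LYP-D3(BJ)/def2-SVP in the gas phase. Counted from the complex of the two partners the barrier in electronic energy at B3LYP-D3(BJ)/def2-SVP in the gas phase is 13.9 kcal/mol higher than counted from the separated molecules. The depth of the complex is no sharp number here: in a double-zeta basis close partners borrow each other's basis functions, and that lowers both the complex and the transition state by a few kcal/mol against the separated molecules. The same zero also carries a 22.2 kcal/mol barrier in free energy (harmonic, 1 atm) above the complex of the two partners at ωB97M-V/def2-TZVP//B3LYP-D3(BJ)/def2-SVP in the gas phase. Beside it stands a 20.5 kcal/mol barrier in free energy (low modes after Grimme, 1 atm) above the complex of the two partners at ωB97M-V/def2-TZVP//B3LYP-D3(BJ)/def2-SVP in the gas phase.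

Where does the step lead? The step has a reaction energy of -27.9 kcal/mol in electronic energy between the minima at the two ends of the path at ωB97M-V/def2-TZVP//B3LYP-D3(BJ)/def2-SVP in the gas phase. It also has a reaction energy of -24.4 kcal/mol in electronic energy between the minima at the two ends of the path at B3LYP-D3(BJ)/def2-SVP in the gas phase. The calculation adds a reaction energy of -44.9 kcal/mol in electronic energy between the separate, relaxed molecules of the two sides at ωB97M-V/def2-TZVP//B3LYP-D3(BJ)/def2-SVP in the gas phase. The blind forecast of -27.0 kcal/mol for the reaction energy in electronic energy between the separate, relaxed molecules of the two sides at ωB97M-V/def2-TZVP//B3LYP-D3(BJ)/def2-SVP in the gas phase was 17.9 kcal/mol too high.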